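Which bonds change in `N#C[C:1]#[N+:3][O-:8].CC[C:9]#[C:5]C(=O)OC>>CC[c:9]1[o:8][n:3][c:1](C#N)[c:5]1C(=O)OC`, and what can be said of its barrier?

Start with what each reacting atom carries as drawn. In the nitrile oxide `N#C[C:1]#[N+:3][O-:8]`, C1 bears a cyano group and is joined by a triple bond to N3. N3 carries the formal positive charge, and O8, bonded to N3, carries the formal negative charge. In the alkyne `CC[C:9]#[C:5]C(=O)OC`, a triple bond joins C9 and C5. C9 bears an ethyl group, and C5 bears a methyl ester group, attached through its carbonyl carbon.

As drawn, from left to right, this step is a 1,3-dipolar cycloaddition of a nitrile oxide to an alkyne.

Now read the labels across the arrow. Every atom of both molecules reappears in the one product, and no hydrogen changes its place. The labels also fix the pairing of the ends: C1 meets C5, and O8 meets C9. Two bonds form. C1-C5 joins the carbon with the cyano group to the carbon with the ester group, and O8-C9 joins the oxygen to the carbon with the ethyl group. At the transition state, the reacting atoms C1, N3, O8, C9 and C5 form a ring of five atoms.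

Each of the two triple bonds gives way as well. Drawn with alternating bonds, C1-N3 drops to a double bond, and C5-C9 drops to a double bond.

The product `CC[c:9]1[o:8][n:3][c:1](C#N)[c:5]1C(=O)OC` holds a new ring of one oxygen, one nitrogen and three carbons. Its formal charges are gone. The cyano group stands on C1, the ester group on C5, and the ethyl group on C9, while N3 and O8 bear no group.

Counted from the separated molecules; in this class two molecules meet at the saddle point; all at B3LYP-D3(BJ)/def2-SVP in the gas phase, the geometries and harmonic frequencies too. Zero-point energy is what a molecule's vibrations keep at absolute zero; a barrier takes in its change from starting point to saddle point. The barrier goes from 9.0 kcal/mol in electronic energy to 8.8 kcal/mol with zero-point energy: by -0.2 kcal/mol. 118 reactions of the class are counted: their median correction is +0.6 kcal/mol, and four of five run from +0.3 kcal/mol to +1.0 kcal/mol. What to try on a further reaction of the class: add 0.6 kcal/mol, allow a margin of 0.4 kcal/mol; at least four cases in five stayed inside that. 9.0 kcal/mol plus 0.6 kcal/mol makes 9.6 kcal/mol; computed: 8.8 kcal/mol; the gap, 0.8 kcal/mol, lies outside the margin.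

How often such an estimate holds was counted on some computed cases of the class; for further cases it may hold less often.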